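What does it take to turn this tetrazole into its two products, `CCOc1cccc(-[n:7]2[n:1][n:2][c:6](C)[n:5]2)c1>>CCOc1cccc([N-:7][N+:5]#[C:6]C)c1.[N:1]#[N:2]`, and how high is the barrier for that step?

Two bonds have to be broken, C6-N2 and N7-N1, and two bonds already in place, C6-N5 and N1-N2, have to be made into triple bonds. As drawn, from left to right, this step is a loss of dinitrogen from a 2,5-disubstituted tetrazole to a nitrile imine.

Let us read the reactant slowly. It is a five-membered ring of four nitrogens and one carbon, and going round it you meet N7, N1, N2, C6 and N5, and then N7 again. Two ring atoms carry substituents. N7 bears a benzene ring, and that benzene ring has an ethoxy group meta to N7. C6 bears a methyl group. N1, N2 and N5 bear nothing beyond their ring neighbours. The ethoxy group, the benzene ring and the methyl group have no bond among the changes as drawn.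

Now look at where the two breaking bonds lie. The pair N1 and N2 stands between N7 and C6 on one side of the ring, and N5 stands between them on the other. C6-N2 and N7-N1 are the two links that tie this pair to the rest of the ring, and with both broken the pair comes away as dinitrogen, N1 and N2 joined by a triple bond. The ring is gone from the other product, an open chain: N7 now bears a formal negative charge, and N5 bears a formal positive charge and a triple bond to C6.

Barriers from the minimum at the reactant end of the path, in electronic energy, in the gas phase, on geometries optimised at B3LYP-D3(BJ)/def2-SVP. At M06-2X/def2-TZVP this step's barrier is 45.8 kcal/mol, at ωB97M-V/def2-TZVP 47.1 kcal/mol: a move by +1.3 kcal/mol. Over 55 steps of the class, computed alike, that change has a median of +1.3 kcal/mol; its middle eight tenths run from +1.0 kcal/mol to +1.5 kcal/mol: this step lies inside that span. In eight of ten or more of these steps the class's median, added to the barrier at M06-2X/def2-TZVP, gave the barrier at ωB97M-V/def2-TZVP to within 0.3 kcal/mol: on a next step of the class computed alike allow for that much. For this step too the sum came within the allowance: 47.1 kcal/mol, 0.0 kcal/mol from its barrier at ωB97M-V/def2-TZVP; taken as it is, the barrier at M06-2X/def2-TZVP misses that at ωB97M-V/def2-TZVP by 1.3 kcal/mol; this step is itself among the 55 steps counted.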